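Notes to self, drawing first: `Fc1cc(F)cc([S@:7]([CH2:3][CH:5]=[CH2:1])=[O:6])c1>>Fc1cc(F)cc([S:7][O:6][CH2:1][CH:5]=[CH2:3])c1`. On the left is an allyl aryl sulfoxide. S7 carries the oxygen O6, drawn double to it, a phenyl ring with two fluorine atoms, both meta to sulfur, and the allyl chain through its methylene carbon C3. Next to C3 stands the methine carbon C5, which is double-bonded to the terminal methylene C1. The allyl part carries hydrogens and nothing else, so the aryl ring on S7 is the one substituent near the reacting atoms.

At the reacting atoms, C3-S7 breaks and C1-O6 forms in the same step. Along the chain, C1-C5 drops to a single bond and C5-C3 rises to a double bond. The product is a sulfenate ester: the allyl chain now hangs on oxygen through C1, O6 bridges S7 and C1 by single bonds, S7 bears O6 and the aryl ring, and C3 is the new terminal alkene methylene.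

This reaction's class has a card (the numbers of one class's reactions, counted together), which rests on 32 reactions of our own computing; each is, as drawn, a [2,3]-sigmatropic rearrangement of an allylic sulfoxide or selenoxide (the Mislow-Evans type); all of them start from an allyl methyl sulfoxide with a group on the middle carbon or an (E) group on the far end carbon of the allyl part, or a sulfoxide with an unsubstituted allyl group and a carbon group other than methyl on sulfur; their size: 11 to 15 non-hydrogen atoms in all. The level is ωB97M-V/def2-TZVP//B3LYP-D3(BJ)/def2-SVP in the gas phase, the energies are electronic, and a barrier counts from the minimum at the reactant end of the path. 24.4 kcal/mol is the card's median barrier, and 23.0 kcal/mol to 26.3 kcal/mol holds eight of ten of its barriers. The card checks itself: one member is left out and estimated by the median of the rest, and so each in turn; the mean miss is 1.3 kcal/mol, and 81% of the members are met within two kcal/mol. The estimate for this reaction is 24.5 kcal/mol: the median of the members beside it. Computed for this reaction itself, the barrier is 23.3 kcal/mol. The range of eight in ten of the card's barriers has this one inside it. The estimate missed by 1.2 kcal/mol, too high; that is about as large as the card's mean error of 1.3 kcal/mol. At the saddle point, for C1-O6 eight of ten of the card's reactions have 2.03 Å to 2.13 Å, the card estimates 2.06 Å, and the calculation gives 2.16 Å; for C3-S7 eight of ten of the card's reactions have 2.44 Å to 2.61 Å, the card estimates 2.48 Å, and the calculation gives 2.48 Å.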